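You asked: when this azide meets this alkyne, which end goes to which, and how high is the barrier each way?

Let us begin with the two molecules as drawn, `COC(=O)[N:6]=[N+:8]=[N-:4]` and `COC(OC)[C:2]#[C:1]C`. The azide is a chain of three nitrogens. Its inner end, N6, carries an ester group, the central atom is N8, and the outer end, N4, carries no substituent. The alkyne has two different ends: C1 carries a methyl group, and C2 carries a dimethyl acetal group.

Both ends of the azide have to reach the triple bond, and there are two ways to line them up. Path 1 is drawn as `COC(=O)[N:6]=[N+:8]=[N-:4].COC(OC)[C:2]#[C:1]C>>COC(=O)[n:6]1[n:8][n:4][c:2](C(OC)OC)[c:1]1C`. Here N6-C1 forms and N4-C2 forms. Path 2 is drawn as `COC(=O)[N:6]=[N+:8]=[N-:4].COC(OC)[C:2]#[C:1]C>>COC(=O)[n:6]1[n:8][n:4][c:1](C)[c:2]1C(OC)OC`. Here N6-C2 forms and N4-C1 forms. Each path makes two new bonds and closes a five-membered ring. The product of path 1, `COC(=O)[n:6]1[n:8][n:4][c:2](C(OC)OC)[c:1]1C`, has the methyl group on the ring carbon beside the ester-bearing nitrogen and the acetal group on the carbon beside N4. The product of path 2, `COC(=O)[n:6]1[n:8][n:4][c:1](C)[c:2]1C(OC)OC`, has the acetal group on the carbon beside N6 and the methyl group on the carbon beside N4.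

What might one expect from these drawings alone? The forecaster reasoned that the acetal group would press against the ester group on N6 in path 2. It thought that the small methyl group would sit beside N6 in path 1, with the acetal group next to the unsubstituted N4. The forecaster argued that the filled orbital of the alkyne would meet the empty orbital of the azide, and, mistakenly, that the larger lobe of that empty orbital would lie on N6; in an azide it lies on the outer nitrogen, here N4. The forecaster reasoned that the acetal group would draw electron density from C2 and leave C1 as the more nucleophilic end, a ranking that is probably mistaken, as that end is more likely C2. On the forecaster's premises, a bond between C1 and N6 should then be the best match. Both arguments should point to the same arrangement. The forecaster expected that path 1 would have the lower barrier.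

Now the barriers. Unless something else is named, an energy here is an electronic energy at ωB97M-V/def2-TZVP on geometries from B3LYP-D3(BJ)/def2-SVP in the gas phase and a barrier is counted from the separated molecules. The blind forecast that path 1 would have the lower barrier does not hold: the barrier in electronic energy above the separated molecules at ωB97M-V/def2-TZVP//B3LYP-D3(BJ)/def2-SVP in the gas phase on path 1, 20.1 kcal/mol, and that on path 2, 20.1 kcal/mol, are about the same.

What do the two saddle points look like? At the transition state of path 1 the reacting atoms form a ring of five atoms: N6, N8, N4, C2 and C1. Bond orders are Wiberg bond orders in the IAO basis and charges are IAO charges, at B3LYP-D3(BJ)/def2-SVP. Now the two new bonds. N6-C1 has made 19% of its change in bond order at the transition state of path 1, and N4-C2 has made 25% of its change in bond order. The other orientation has its own pair. N6-C2 has made 22% of its change in bond order at the transition state of path 2, and N4-C1 has made 24% of its change in bond order. At the transition state of path 2, N4-C1 and N6-C2 are about equally far along. The transition state is early in both paths.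

How far apart do the two saddle points lie in energy? The barrier in electronic energy above the separated molecules at ωB97M-V/def2-TZVP//B3LYP-D3(BJ)/def2-SVP in the gas phase of path 2 and that of path 1 lie 0.0 kcal/mol apart, which counts as about the same. Path 1 and path 2 lie too close to name a winner.

Charges come next, starting from the azide end. The two paths are about the same in the charge on N6 and the charge on N4, all at the transition state. Over on the alkyne carbons, the calculation has C1 with a charge of 0.04 e at the transition state of path 1 beside C2 with a charge of -0.09 e. The other orientation comes with C2 with a charge of -0.04 e at the transition state of path 2 beside C1 with a charge of -0.02 e.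

Then the far side of each path, the relaxed products. The reaction energy in electronic energy between the separate, relaxed molecules of the two sides at ωB97M-V/def2-TZVP//B3LYP-D3(BJ)/def2-SVP in the gas phase on path 1, -68.4 kcal/mol, is lower than that on path 2, -66.1 kcal/mol.

There is one further pair of barriers to set beside these. The barrier in electronic energy above the separated molecules at B3LYP-D3(BJ)/def2-SVP in the gas phase on path 1, 13.4 kcal/mol, and that on path 2, 12.4 kcal/mol, are about the same.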